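The bonds to be made and broken can be read from `C[C:5]1=[CH:4][CH:1]=[CH:2][C@:7]1(C)[CH:3]=O>>C[C@@:5]1([CH:3]=O)[CH:4]=[CH:1][CH:2]=[C:7]1C`: C3-C5 forms and C3-C7 breaks. The carbon C3 belongs to the formyl group. In the reactant it stands on C7, a ring carbon that also carries a methyl group. In the product it stands on C5, the neighbouring ring carbon, which carries the other methyl group. Both drawn structures keep the five-membered ring of C1, C2, C4, C5 and C7.

What else has to change in that ring? The double bonds have to move. C7-C2 rises to a double bond and C4-C1 rises to a double bond, while C5-C4 drops to a single bond and C1-C2 drops to a single bond.

As drawn, from left to right, this step is a [1,5]-sigmatropic shift of an acyl group around a cyclopentadiene ring. The two sides of this step are mirror images of one molecule, which a drawing without stereo marks does not show: the step is degenerate.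

How high is the saddle point between these two structures, and how does that height depend on the level of theory? The saddle point and the minima on both sides were optimised at B3LYP-D3(BJ)/def2-SVP. Every other level named here is a single point on those geometries. The level is B3LYP-D3(BJ)/def2-SVP in the gas phase and the energies are given in electronic energy, unless something else is named; a barrier is counted from the reactant at its lowest located minimum.

Two further levels stand beside the geometry's own. What does each of them do to the barrier? Begin with the other functional on the same basis set. Set against B3LYP-D3(BJ)/def2-SVP, PBE0-D3(BJ)/def2-SVP//B3LYP-D3(BJ)/def2-SVP lowers the barrier, counted from the reactant at its lowest located minimum, by 2.4 kcal/mol, both in electronic energy in the gas phase. Now take a different functional and a different basis set at once. Set against B3LYP-D3(BJ)/def2-SVP, ωB97X-D/6-311+G(d,p)//B3LYP-D3(BJ)/def2-SVP raises the barrier, counted from the reactant at its lowest located minimum, by 1.1 kcal/mol, both in electronic energy in the gas phase.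

What, then, are the barriers themselves? Taking the levels in the same order, the calculation starts from a barrier of 13.4 kcal/mol in electronic energy above the reactant at its lowest located minimum at B3LYP-D3(BJ)/def2-SVP in the gas phase. Next stands a barrier of 11.0 kcal/mol in electronic energy above the reactant at its lowest located minimum at PBE0-D3(BJ)/def2-SVP//B3LYP-D3(BJ)/def2-SVP in the gas phase. Then comes a barrier of 14.5 kcal/mol in electronic energy above the reactant at its lowest located minimum at ωB97X-D/6-311+G(d,p)//B3LYP-D3(BJ)/def2-SVP in the gas phase.

The two ends of the step remain. What energy separates them at each level? The calculation places between them a 0.0 kcal/mol reaction energy in electronic energy between the separate, relaxed molecules of the two sides at B3LYP-D3(BJ)/def2-SVP in the gas phase. Next stands a 0.0 kcal/mol reaction energy in electronic energy between the separate, relaxed molecules of the two sides at PBE0-D3(BJ)/def2-SVP//B3LYP-D3(BJ)/def2-SVP in the gas phase. Then comes a 0.0 kcal/mol reaction energy in electronic energy between the separate, relaxed molecules of the two sides at ωB97X-D/6-311+G(d,p)//B3LYP-D3(BJ)/def2-SVP in the gas phase.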